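Let us start at the board with what the forecaster can see: the drawn structures, the bonds that change, the level and the medium. It sees no number from the calculation. We write the reaction down as it saw it: `CC[c:4]1[n:1][n:3](C2CC2)[c:9](=O)[o:5]1>>CC[C:4]#[N+:1][N-:3]C1CC1.O=[C:9]=[O:5]`.

As drawn, from left to right, this step is a loss of carbon dioxide from a 1,3,4-oxadiazol-2(3H)-one to a nitrile imine.

Let us read the drawing before anything else. On the left we have a five-membered ring carrying an ethyl group and a cyclopropyl group. C4 bears the ethyl group and N3 bears the cyclopropyl group. C9 is the carbonyl carbon, bonded to both N3 and O5. N1 sits between C4 and N3. C4-O5 breaks and N3-C9 breaks, so C9 leaves with O5 and its exocyclic oxygen as carbon dioxide. On the right, C4 is drawn triply bonded to N1, and N3 carries the formal negative charge.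

Now we follow the forecaster's thinking. The forecaster reasoned that opening the ring would cost delocalization and the amide-type donation from N3 into the carbonyl. It expected the stability of carbon dioxide to offset only part of that cost. The forecaster guessed one figure for the barrier and one length for each breaking bond. The forecaster judged N3-C9 to be amide-like and C4-O5 to be ester-like. C4-O5 should lengthen readily as C4 begins to take on triple-bond character toward N1. It expected C4-O5 to be the more advanced bond at the transition state and N3-C9 to trail it. The forecaster pictured the transition state as central with both bonds stretched and neither gone.

Now we turn to the calculation. Unless something else is named, an energy here is an electronic energy at ωB97M-V/def2-TZVP on geometries from B3LYP-D3(BJ)/def2-SVP in the gas phase and a barrier is counted from the reactant at its lowest located minimum. We begin with the cost of the whole step, where the calculation finds a reaction energy that comes to 52.3 kcal/mol in electronic energy between the separate, relaxed molecules of the two sides at ωB97M-V/def2-TZVP//B3LYP-D3(BJ)/def2-SVP in the gas phase.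

How high is the saddle point? With the saddle point and the minima on both sides kept as optimised at B3LYP-D3(BJ)/def2-SVP, the barrier in electronic energy above the reactant at its lowest located minimum in the gas phase comes to 54.6 kcal/mol at B3LYP-D3(BJ)/def2-SVP, 51.8 kcal/mol at B3LYP-D3(BJ)/def2-TZVP, 63.1 kcal/mol at M06-2X/6-31G(d), 59.3 kcal/mol at PBE0-D3(BJ)/def2-TZVP and 60.5 kcal/mol at ωB97M-V/def2-TZVP. The blind forecast of 38.0 kcal/mol for the barrier in electronic energy above the reactant at its lowest located minimum at ωB97M-V/def2-TZVP//B3LYP-D3(BJ)/def2-SVP in the gas phase was 22.5 kcal/mol too low.

We go to the ring bonds next. The optimised ring has a C4-O5 distance of 1.36 Å at the reactant end of the path. The saddle point has a C4-O5 distance of 2.49 Å at the transition state. The forecast of 2.00 Å for C4-O5 was 0.49 Å too short.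

The other ring bond comes with an N3-C9 distance of 1.37 Å at the reactant end of the path. In the saddle point we find an N3-C9 distance of 1.69 Å at the transition state. The forecast of 1.85 Å for N3-C9 was 0.16 Å too long.

From distances we move to the electrons. The charges are IAO charges and the bond orders are of Wiberg's kind, in the IAO basis, at B3LYP-D3(BJ)/def2-SVP. On the oxygen, the calculation has -0.31 e on O5 at the reactant end of the path and then -0.52 e on O5 at the transition state. On the ethyl-bearing carbon, it has 0.31 e on C4 at the reactant end of the path and then 0.19 e on C4 at the transition state.

What remains of the two breaking bonds? The saddle point shows a C4-O5 bond order of 0.11 and an N3-C9 bond order of 0.58. Elsewhere in the ring we read a C4-N1 bond order of 2.21, a C9-O5 bond order of 1.60 and an N1-N3 bond order of 1.30.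

Where does the saddle point stand on the path? C4-O5 stands at 90% of its change in bond order, and N3-C9 stands at 51% of its change in bond order. On average the two breaking bonds stand at 70% of their change in bond order. The blind forecast that the transition state would be central does not hold: the transition state is late.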